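`C[C:9](/[CH:7]=[N:8]/c1ccncc1)=[N+:3]=[N-:5]`

A: C9 carries a methyl group and the diazo group, with N3 bonded to C9 and N5 at the end of the chain; N3 bears the formal positive charge and N5 the formal negative one. Next to C9 stands C7, a carbon with one hydrogen, joined by a double bond to N8, and N8 carries a pyridine ring.

B: And the step as drawn?

A: `C[C:9](/[CH:7]=[N:8]/c1ccncc1)=[N+:3]=[N-:5]>>C[c:9]1[cH:7][n:8](-c2ccncc2)[n:5][n:3]1`

B: Then N5 and N8 are the atoms that meet.

A: Yes. N8-N5 forms, and the product has a five-membered ring of C9, C7, N8, N5 and N3, with the methyl group on C9 and the pyridine ring on N8. The step drawn here, read from left to right, is a ring closure of an alpha-diazoimine to a 1,2,3-triazole.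

B: Where does the geometry come from?

A: The saddle point and the minima on both sides were optimised at B3LYP-D3(BJ)/def2-SVP, in gas phase. Every other level is a single point on those geometries.

B: Then two things are open. How far does the barrier differ from level to level, and how far does the reaction energy?

A: One convention first: unless something else is named, an energy here is an electronic energy at B3LYP-D3(BJ)/def2-SVP in the gas phase, and a barrier is counted from the minimum at the reactant end of the path. Of the other levels, two share a functional and differ in basis set. Take one of that pair: going from B3LYP-D3(BJ)/def2-SVP to M06-2X/6-311+G(d,p)//B3LYP-D3(BJ)/def2-SVP, in electronic energy in the gas phase, raises the barrier, counted from the minimum at the reactant end of the path, by 4.0 kcal/mol.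

B: And its partner?

A: Going from B3LYP-D3(BJ)/def2-SVP to M06-2X/6-31G(d)//B3LYP-D3(BJ)/def2-SVP, in electronic energy in the gas phase, raises the barrier, counted from the minimum at the reactant end of the path, by 3.0 kcal/mol.

B: Two levels remain, each with a functional of its own and both with the same basis set.

A: Take them in turn. Going from B3LYP-D3(BJ)/def2-SVP to PBE0-D3(BJ)/def2-TZVP//B3LYP-D3(BJ)/def2-SVP, in electronic energy in the gas phase, raises the barrier, counted from the minimum at the reactant end of the path, by 1.2 kcal/mol. For the last one, going from B3LYP-D3(BJ)/def2-SVP to ωB97M-V/def2-TZVP//B3LYP-D3(BJ)/def2-SVP, in electronic energy in the gas phase, raises the barrier, counted from the minimum at the reactant end of the path, by 2.3 kcal/mol.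

B: Those are differences. How high is the barrier itself at each level?

A: With the saddle point and the minima on both sides kept as optimised at B3LYP-D3(BJ)/def2-SVP, the barrier in electronic energy above the minimum at the reactant end of the path in the gas phase comes to 6.9 kcal/mol at B3LYP-D3(BJ)/def2-SVP, 10.9 kcal/mol at M06-2X/6-311+G(d,p), 9.9 kcal/mol at M06-2X/6-31G(d), 8.1 kcal/mol at PBE0-D3(BJ)/def2-TZVP and 9.1 kcal/mol at ωB97M-V/def2-TZVP.

B: Now the reaction energies, level by level.

A: The list opens with a -19.8 kcal/mol reaction energy in electronic energy between the minima at the two ends of the path at B3LYP-D3(BJ)/def2-SVP in the gas phase. Next stands a -22.3 kcal/mol reaction energy in electronic energy between the minima at the two ends of the path at M06-2X/6-311+G(d,p)//B3LYP-D3(BJ)/def2-SVP in the gas phase. Beside it comes a -24.7 kcal/mol reaction energy in electronic energy between the minima at the two ends of the path at M06-2X/6-31G(d)//B3LYP-D3(BJ)/def2-SVP in the gas phase.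

B: And the remaining two?

A: They are a -24.4 kcal/mol reaction energy in electronic energy between the minima at the two ends of the path at PBE0-D3(BJ)/def2-TZVP//B3LYP-D3(BJ)/def2-SVP in the gas phase and a -24.6 kcal/mol reaction energy in electronic energy between the minima at the two ends of the path at ωB97M-V/def2-TZVP//B3LYP-D3(BJ)/def2-SVP in the gas phase.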